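The nitrile imine `c1ccc([N-:7][N+:2]#[CH:4])cc1` carries a phenyl group on N7, the nitrogen drawn with the negative formal charge. N7 is singly bonded to N2, which bears the positive formal charge and is joined by a triple bond to C4, a carbon with one hydrogen and no other substituent. The partner `C[C:3]#[C:5]C(F)F` has a triple bond between C3 and C5, with a methyl group on C3 and a difluoromethyl group on C5. The two partners give `C[c:3]1[n:7](-c2ccccc2)[n:2][cH:4][c:5]1C(F)F`. As drawn, from left to right, this step is a 1,3-dipolar cycloaddition of a nitrile imine to an alkyne.

Two bonds form, one at each end of the nitrile imine. C4-C5 joins the hydrogen-bearing carbon to the alkyne carbon that holds the difluoromethyl group, and N7-C3 joins the phenyl-bearing nitrogen to the alkyne carbon that holds the methyl group. The drawn reaction thus pairs methyl carbon with nitrogen and difluoromethyl carbon with carbon. At the saddle point the reacting atoms C3, N7, N2, C4 and C5 form a ring of five atoms. The triple bonds C5-C3 and C4-N2 of the two reactants appear in the product as bonds of a new pyrazole ring, in which N7 has its phenyl group and C3 and C5 have their methyl and difluoromethyl groups. Both barriers are electronic energies in the gas phase, counted from the complex of the two partners, on geometries from B3LYP-D3(BJ)/def2-SVP. 8.4 kcal/mol at B3LYP-D3(BJ)/def2-SVP, 9.2 kcal/mol at B3LYP-D3(BJ)/def2-TZVP: this step's barrier moves by +0.8 kcal/mol between the two. The moves of 121 steps computed alike in its class have the median +0.8 kcal/mol; eight of ten moves range from 0.0 kcal/mol to +1.2 kcal/mol: this step lies inside that span. The B3LYP-D3(BJ)/def2-TZVP barrier of a next step computed alike is estimated from its B3LYP-D3(BJ)/def2-SVP barrier by adding the class's median, and 0.8 kcal/mol is the allowance: among the steps counted the allowance covered eight of ten or more. By themselves this step's two barriers differ by 0.8 kcal/mol; the class's median added gives a sum of 9.2 kcal/mol, 0.0 kcal/mol away: within the allowance. This step is one of the 121 steps counted.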